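On seeing `C[C@:2]12C[C@H:9]1[C@H:5]1N[C@H:6]12`, the forecaster thought of a skeleton of three small fused rings that should open in a single event. As drawn, the reactant holds a four-membered carbon ring made of C2, C9, C5 and C6. A three-membered carbon ring shares the C2-C9 edge, and a three-membered ring with the nitrogen shares the C5-C6 edge. C2 also bears the methyl group. The product `C[C:2]1=[CH:6]N[CH:5]=[CH:9]C1` is a six-membered ring in which the nitrogen stands between C6 and C5. To get there, C2-C9 breaks and C5-C6 breaks, while C2-C6 rises to a double bond and C9-C5 rises to a double bond.

The forecaster reasoned that the release of all three small rings should make the step strongly energy-releasing. It reasoned that the barrier should nevertheless stay appreciable, since two sigma bonds would have to lengthen and the fragments would have to twist until the developing p orbitals on the four carbons could align. The forecaster argued that the rigid cis-fused frame would deny the system a symmetry-friendly route, so that the saddle point should carry diradicaloid character. Weighing the relief of the small rings against that intrinsic difficulty, the forecaster concluded that the barrier should be of intermediate height.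

On the bond lengths, the forecaster reasoned that the nitrogen lone pair would stabilise whatever character develops on its two carbon neighbours. The forecaster thought that C2 would have only its methyl group as a weak helper. It therefore expected C5-C6 to be the more stretched of the two breaking bonds at the saddle point. On the position of the saddle point, the forecaster argued that both bonds would have to be well stretched before the new pi bonds could develop, so that the geometry should look central.

The discussion now turns to the computed path, starting from geometry. At the outset the optimised structure has C2-C9 measuring 1.52 Å at the reactant end of the path and C5-C6 measuring 1.49 Å. The path runs in one stage, and the reacting atoms at the saddle point make up a ring of four atoms. For the edge shared with the carbon three-membered ring, the calculation finds C2-C9 measuring 1.89 Å at the transition state. On that distance, the forecast of 1.95 Å for C2-C9 was 0.06 Å too long, which counts as a hit. The edge shared with the nitrogen ring appears with C5-C6 measuring 1.91 Å. The forecast of 2.15 Å for C5-C6 was 0.24 Å too long. Set side by side, C2-C9 at the transition state, 1.89 Å, and C5-C6, 1.91 Å, are about the same.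

How high is the climb to this point? For the energies, what follows is electronic energy at ωB97M-V/def2-TZVP on geometries from B3LYP-D3(BJ)/def2-SVP in the gas phase wherever nothing else is named, with each barrier counted from the minimum at the reactant end of the path. The step has a barrier in electronic energy above the minimum at the reactant end of the path at ωB97M-V/def2-TZVP//B3LYP-D3(BJ)/def2-SVP in the gas phase that comes to 52.6 kcal/mol. Regarding this height, the blind forecast of 31.0 kcal/mol for the barrier in electronic energy above the minimum at the reactant end of the path at ωB97M-V/def2-TZVP//B3LYP-D3(BJ)/def2-SVP in the gas phase was 21.6 kcal/mol too low. The other end of the path is reached with a -60.6 kcal/mol reaction energy in electronic energy between the minima at the two ends of the path at ωB97M-V/def2-TZVP//B3LYP-D3(BJ)/def2-SVP in the gas phase.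

What remains is how far the bonding has moved at the saddle point. A word on definitions is needed here: charges are IAO charges and bond orders are Wiberg bond orders in the IAO basis, at B3LYP-D3(BJ)/def2-SVP. The two surviving ring bonds show a C2-C6 bond order of 1.12 at the transition state and a C9-C5 bond order of 1.08. For the cleaving pair, the bond order of C2-C9 at the transition state, 0.35, is larger than that of C5-C6, 0.28. Expressed as progress, C2-C9 has covered 65% of the way to its product bond order at the transition state, and C5-C6 has covered 72% of the way to its product bond order. Over the pair, the two breaking bonds have made 68% of their change in bond order on average. As to where the saddle point lies along the path, the blind forecast that the transition state would be central does not hold: the transition state is late.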